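Imine nitrogens, each with one hydrogen, sit on two of the reacting carbons in `N=[C:9]=[CH2:4].N=[C:8]=[O:7]>>[H]/N=[C:9]1\[O:7]/[C:8](=N/[H])[CH2:4]1`. The class of this step gathers steps that start from two molecules, drawn from a public data set and recomputed alike, in each of which, as here, a carbon-carbon bond forms, a carbon-oxygen bond forms, a carbon-carbon double bond becomes a single bond and a carbon-oxygen double bond becomes a single bond. Of a structure only the changing bonds, and which of them have an atom in common, decide on membership; 10 non-hydrogen atoms is the largest member's size. The ketenimine `[CH2:4]=[C:9]=N` is a chain of three heavy atoms: its terminal methylene carbon C4 bears two hydrogens and is doubly bonded to C9, and C9 carries the doubly bonded imine nitrogen and no hydrogen. The partner `N=[C:8]=[O:7]` is isocyanic acid, in which C8 stands between the imine nitrogen and the terminal oxygen O7, doubly bonded to both and with no hydrogen. Two bonds form between the molecules: C4-C8 joins the methylene carbon to the carbon of the acid, and C9-O7 joins the oxygen to the ketenimine. C4-C9 drops to a single bond, and C8-O7 drops to a single bond. At the saddle point C4, C8, O7 and C9 form a ring of four atoms. The product `[H]/N=[C:9]1/[CH2:4]/[C:8](=N\[H])[O:7]1` holds a new ring of four members, three carbons and one oxygen: O7 now bears C8 and C9, C4 bears C8 and C9 beside its two hydrogens, and C8 and C9 each carry an imine group outside the ring. On geometries from B3LYP-D3(BJ)/def2-SVP throughout: electronic energies in the gas phase, with barriers from the separated molecules. This step's barrier reads 34.4 kcal/mol at B3LYP-D3(BJ)/def2-SVP and 35.2 kcal/mol at ωB97M-V/def2-TZVP, a move by +0.8 kcal/mol. Of its class 193 steps are computed alike: for them that move has a median of +1.0 kcal/mol, and eight of ten lie between -0.5 kcal/mol and +3.1 kcal/mol: this step lies inside that span. The class moves by +1.0 kcal/mol in the median, by less than its allowance; on a single step the median may help or not; for a next step of this class computed alike, add the class's median to its barrier at B3LYP-D3(BJ)/def2-SVP and allow 2.1 kcal/mol either way for the barrier at ωB97M-V/def2-TZVP: eight of ten or more of the counted steps lay inside. 0.8 kcal/mol is this step's miss with nothing added, 0.2 kcal/mol its miss with the median added (34.4 kcal/mol gives 35.4 kcal/mol, against 35.2 kcal/mol at ωB97M-V/def2-TZVP); the second is within the allowance. This step is itself among the 193 steps counted.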